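Bonds to make and break in `C[SiH2:8][CH2:3]/[CH:7]=[CH:1]/c1ccccn1>>C[SiH2:8][C@H:1](c1ccccn1)[CH:7]=[CH2:3]`: Si8-C1 forms and Si8-C3 breaks, and the silyl group travels from one end of the three-carbon chain to the other. In the reactant, silicon Si8 carries one methyl group and two hydrogens, and its fourth bond goes to C3. C3 is a methylene carbon, joined by a single bond to C7. C7 bears one hydrogen and is double-bonded to C1. C1 bears one hydrogen and a pyridine ring, attached through the ring carbon next to the nitrogen. The ring nitrogen sits two bonds from C1 with no group on it, and the other four ring carbons carry only hydrogens. The shift happens within one molecule, and reactant and product are isomers. Along the chain, C7-C1 drops to a single bond and C3-C7 rises to a double bond. In the product, C1 is a stereocentre with Si8, the pyridine ring, C7 and one hydrogen on it, and C3 is a terminal methylene carbon.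

51 reactions that we have computed ourselves make up a card (the numbers of one class's reactions, counted together) of this reaction's class: each is, as drawn, a 1,3-silyl shift of an allylsilane; all of them start from an allylsilane with an (E) group at position 3 and one methyl group and two hydrogens on silicon. At ωB97M-V/def2-TZVP//B3LYP-D3(BJ)/def2-SVP in the gas phase, all energies are electronic; a barrier counts from the minimum at the reactant end of the path. The barriers on the card centre on a median of 47.5 kcal/mol and, for eight of ten, stay between 43.3 kcal/mol and 50.6 kcal/mol. For a member left out, the estimate by the others' median lies 2.5 kcal/mol from its calculated barrier on the mean; it comes within two kcal/mol for 53% of the members. For this reaction the estimate, the median of the other members, is 47.5 kcal/mol. The calculation on this reaction itself puts the barrier at 43.3 kcal/mol. That lies at the lower edge of the span of the card's middle eight tenths, within 0.1 kcal/mol of that end. The estimate stands 4.2 kcal/mol too high, which is larger than the 2.5 kcal/mol that the card errs by on the mean. At the saddle point, the card has Si8-C1 between 2.32 Å and 2.39 Å in eight of ten reactions and estimates 2.36 Å; calculated: 2.38 Å; the card has Si8-C3 between 2.34 Å and 2.46 Å in eight of ten reactions and estimates 2.41 Å; calculated: 2.42 Å.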